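Put this on the board and read it with me from left to right: `C[C:10]1=[C:4](C2CCCC2)[CH2:5][CH:1]=[CH:8][CH2:9]1>>C[c:10]1[c:4](C2CCCC2)[cH:5][cH:1][cH:8][cH:9]1.[H][H]`.

The forecaster thought at once that a single cyclic transition state would carry the whole change. It reasoned that no intermediate would be needed on the way to the product ring.

The step drawn here, read from left to right, is a loss of dihydrogen from a cyclohexa-1,4-diene to an arene.

What can you read off the drawing yourself? The six-membered ring holds two drawn double bonds, C10-C4 and C8-C1. Between them sit C5 and C9, the two saturated ring carbons, opposite one another across the ring. C5 carries H5 and C9 carries H9, and those two hydrogens leave as one molecule. The methyl group stands on C10 and the cyclopentyl group on C4. So which bonds must change? H5-H9 forms, while H5-C5 and C9-H9 break.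

What would you make of that with no computer at hand? The forecaster reasoned that C9-H9 and H5-C5 would stretch and that H5 and H9 would draw closer. The forecaster argued that the barrier should come from the cost of stretching two strong bonds to carbon. It reasoned that those bonds would have to be largely broken before the new hydrogen-hydrogen bond and the delocalization in the ring could pay anything back. The forecaster judged that the methyl group and the cyclopentyl group should hardly disturb the course of the step. It expected the zero-point loss in the stretching bonds to trim the enthalpy barrier a little below the electronic one.

And the geometry? Each carbon-hydrogen bond should be stretched to the same sort of length. The forecaster pictured the hydrogen-hydrogen distance as somewhat longer than in free dihydrogen. It expected that distance to stay shorter than the nonbonded separation in the reactant. The forecaster concluded that a slight release of energy and a symmetric course would place the transition state centrally.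

Now open the calculation. The saddle point on this path has a single imaginary frequency of 1419i cm-1. What moves in that mode? Of the stretching of the three forming and breaking bonds in the imaginary mode, H5-H9 makes up 47%; of the stretching of the three forming and breaking bonds in the imaginary mode, H5-C5 makes up 26%; of the stretching of the three forming and breaking bonds in the imaginary mode, C9-H9 makes up 27%.

Take the lengths next, with the bond at C9. The optimised structures have a C9-H9 distance of 1.11 Å at the reactant end of the path and a C9-H9 distance of 1.51 Å at the transition state. The forecast of 1.50 Å for C9-H9 came out 0.01 Å too short, which counts as a hit.

Now the partner bond at C5. Here you find an H5-C5 distance of 1.11 Å at the reactant end of the path and an H5-C5 distance of 1.51 Å at the transition state. H5-C5 at the transition state, 1.51 Å, and C9-H9, 1.51 Å, are about the same.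

What of the new bond? As a yardstick take an H5-H9 distance of 0.76 Å at the product end of the path, and against it stands an H5-H9 distance of 1.03 Å at the transition state. The forecast of 1.02 Å for H5-H9 came out 0.01 Å too short, which counts as a hit.

Lengths are one measure, and there is another. Charges are IAO charges and bond orders are Wiberg bond orders in the IAO basis, at B3LYP-D3(BJ)/def2-SVP. At the saddle point you meet H5-C5 with a bond order of 0.46 at the transition state and C9-H9 with a bond order of 0.46, beside H5-H9 with a bond order of 0.43. Around the ring you read C5-C4 with a bond order of 1.16, C5-C1 with a bond order of 1.21 and C10-C9 with a bond order of 1.16. Then come C9-C8 with a bond order of 1.21, C4-C10 with a bond order of 1.64 and C8-C1 with a bond order of 1.68.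

How far has each bond travelled by then? H5-H9 has covered 43% of the way to its product bond order. H5-C5 has covered 51% of the way to its product bond order, and C9-H9 has covered 51% of the way to its product bond order. C9-H9 and H5-C5 are about equally far along at the transition state. On average the three forming and breaking bonds stand at 48% of their change in bond order at the transition state, and the calculation adds a synchronicity of 0.95 at the transition state. The blind forecast that the transition state would be central holds: the transition state is central.

And along the whole path? Along the path the bonds change in one stage, and along the path C9-H9 and H5-C5 change together.

What about charge? H5 carries 0.13 e on H5 at the reactant end of the path and then 0.03 e on H5 at the transition state. C5 carries -0.24 e on C5 at the reactant end of the path and then -0.16 e on C5 at the transition state.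

One question remains for you: how high is the climb? The level is ωB97M-V/def2-TZVP//B3LYP-D3(BJ)/def2-SVP in the gas phase and the energies are given in enthalpy, unless something else is named; a barrier is counted from the minimum at the reactant end of the path. The step as a whole comes with a reaction energy in enthalpy between the minima at the two ends of the path at ωB97M-V/def2-TZVP//B3LYP-D3(BJ)/def2-SVP in the gas phase that comes to -5.5 kcal/mol.

Does a continuum medium move the climb? Going from the gas phase to the SMD (solvation model based on density) continuum model of acetonitrile at B3LYP-D3(BJ)/def2-SVP, in electronic energy, moves the barrier, counted from the reactant at its lowest located minimum, by 0.2 kcal/mol, which counts as about the same. Going from the gas phase to the SMD (solvation model based on density) continuum model of toluene at B3LYP-D3(BJ)/def2-SVP, in electronic energy, moves the barrier, counted from the reactant at its lowest located minimum, by 0.1 kcal/mol, which counts as about the same.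

Now the barrier itself. Keeping the structures of the saddle point and of the minima on both sides as B3LYP-D3(BJ)/def2-SVP gave them, the barrier in enthalpy above the minimum at the reactant end of the path in the gas phase is 39.9 kcal/mol at B3LYP-D3(BJ)/def2-SVP, 42.4 kcal/mol at B3LYP-D3(BJ)/6-31G(d), 44.6 kcal/mol at M06-2X/6-311+G(d,p), 45.9 kcal/mol at M06-2X/6-31G(d) and 43.7 kcal/mol at ωB97M-V/def2-TZVP. The blind forecast of 43.0 kcal/mol for the barrier in enthalpy above the minimum at the reactant end of the path at ωB97M-V/def2-TZVP//B3LYP-D3(BJ)/def2-SVP in the gas phase came out 0.7 kcal/mol too low, which counts as a hit.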